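`FC(F)(F)[C:3]([CH:10]=[C:5]=[O:2])=[O:7].CCC[CH:9]=[O:1]`

Start with the bonds O7-C9 and C5-O1, and read them off the reaction as you see it drawn: `FC(F)(F)[C:3]([CH:10]=[C:5]=[O:2])=[O:7].CCC[CH:9]=[O:1]>>CCC[C@@H:9]1[O:7][C:3](C(F)(F)F)=[CH:10][C:5](=[O:2])[O:1]1`. The step drawn here, read from left to right, is a [4+2] cycloaddition of an alpha-oxoketene with a carbonyl compound to a 1,3-dioxin-4-one. What do you have on the left? The first molecule, `[O:2]=[C:5]=[CH:10][C:3](=[O:7])C(F)(F)F`, is a ketene: C5 is double-bonded to O2 and to C10, and C10 is joined to the ketone carbon C3, whose oxygen is O7. Its partner, `CCC[CH:9]=[O:1]`, is butanal, and you will want its aldehyde carbon C9 and that carbon's oxygen O1. And on the right? One molecule, `CCC[C@H:9]1[O:1][C:5](=[O:2])[CH:10]=[C:3](C(F)(F)F)[O:7]1`, with a six-membered ring of C9, O7, C3, C10, C5 and O1. What is new there? O7-C9 forms, joining the ketone oxygen of the ketene to the aldehyde carbon, and C5-O1 forms, joining the aldehyde oxygen to the ketene's central carbon. What is gone? Look closely and you will find that every atom pair bonded on the left stays bonded on the right; what is lost is double-bond character. O7-C3 drops to a single bond, C9-O1 drops to a single bond, and C10-C5 drops to a single bond, while C3-C10 rises to a double bond. What sits at the reacting atoms? C3 bears the trifluoromethyl group, C10 a hydrogen, and C9 a hydrogen and a propyl chain, and you will see C9 drawn as a stereocentre on the right. Energies, geometries and harmonic frequencies alike come from B3LYP-D3(BJ)/def2-SVP, gas phase; both reaction energies are taken between the separate, relaxed molecules of the two sides, the reactant side's energy being taken off the product side's; the class is one in which two molecules become one. The correction of this step is +5.4 kcal/mol: its reaction energy is -32.9 kcal/mol in electronic energy and -27.5 kcal/mol with zero-point energy. The correction is a change in zero-point energy, the energy that every vibration keeps even at absolute zero: where two molecules join, part of their translation and rotation turns into new vibrations, which add to the product side's zero-point energy. Class aside, over 22,029 computed steps in which two molecules become one, none larger than 28 non-hydrogen atoms, +4.5 kcal/mol is the median correction, and from +3.4 kcal/mol to +5.6 kcal/mol lie four in five; without a class to go by, the estimate is the electronic reaction energy plus 4.5 kcal/mol, give or take 1.1 kcal/mol. That count is mostly of cycloadditions, though, and a whole class of any kind can lie outside its margin. The 473 steps counted for this class have their median correction at +5.1 kcal/mol, and four in five of the corrections lie between +4.4 kcal/mol and +6.4 kcal/mol; this step's own correction lies inside that range. On a further step of the class the estimate of the reaction energy with zero-point energy is its electronic reaction energy plus 5.1 kcal/mol, give or take 1.3 kcal/mol, as far as that range reaches from the median; such a margin covers the correction alone and says nothing of how accurate either reaction energy is. For this step the count of molecules alone leads to -28.4 kcal/mol, the calculation to -27.5 kcal/mol: a gap of 0.9 kcal/mol, inside the count's margin of 1.1 kcal/mol. With the class known, -32.9 kcal/mol plus 5.1 kcal/mol comes to -27.8 kcal/mol, which leaves 0.3 kcal/mol to the computed -27.5 kcal/mol, inside the class's margin of 1.3 kcal/mol; the nearer estimate is the class's.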